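Let us put the step on the board, with its atoms labelled: `C[C@:2]12C[C@H](C(F)(F)F)[C@H:3]([N:1]=[N:4]1)[N:7]=[N:5]2>>C[C:2]1=[N:4][N:1]=[CH:3][C@@H](C(F)(F)F)C1.[N:7]#[N:5]`. Two bonds have to go, C2-N5 and N7-C3. C2 carries the methyl group and C3 carries a hydrogen, and each of these two ring-junction carbons is tied to one nitrogen of the same bridge. N5 and N7 leave as dinitrogen, and N5-N7 rises to a triple bond. In the ring that stays, C2-N4 rises to a double bond, C3-N1 rises to a double bond, and N1-N4 drops to a single bond. The trifluoromethyl group stays on its carbon beside C3, and the methylene carbon stays beside C2.

As drawn, from left to right, this step is a retro-Diels-Alder loss of dinitrogen from the bicyclic adduct of an azine and an alkene.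

So what do we want to know about this step? How high is its saddle point above the starting structure? Does that height stay one number when we change the kind of energy we quote? And where does the path end?

Before we write a figure, we fix our convention: barriers are counted from the reactant at its lowest located minimum; unless something else is named they are given in electronic energy, in the gas phase, at ωB97M-V/def2-TZVP//B3LYP-D3(BJ)/def2-SVP. For this saddle point, the calculation gives a barrier of 12.0 kcal/mol in electronic energy above the reactant at its lowest located minimum at ωB97M-V/def2-TZVP//B3LYP-D3(BJ)/def2-SVP in the gas phase.

Now we keep the saddle point where it is and change only the quantity we quote, one kind at a time, starting from that bare electronic energy. The first entry in our column is a barrier of 10.1 kcal/mol in electronic energy with zero-point energy above the reactant at its lowest located minimum at ωB97M-V/def2-TZVP//B3LYP-D3(BJ)/def2-SVP in the gas phase.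

Then we go on to enthalpy. The next entry is a barrier of 10.4 kcal/mol in enthalpy above the reactant at its lowest located minimum at ωB97M-V/def2-TZVP//B3LYP-D3(BJ)/def2-SVP in the gas phase.

Free energy follows, with every low mode still treated as harmonic. Here we write a barrier of 9.7 kcal/mol in free energy (harmonic, 1 atm) above the reactant at its lowest located minimum at ωB97M-V/def2-TZVP//B3LYP-D3(BJ)/def2-SVP in the gas phase.

Now we change the treatment of those low modes to the one after Grimme. The column takes a barrier of 9.8 kcal/mol in free energy (low modes after Grimme, 1 atm) above the reactant at its lowest located minimum at ωB97M-V/def2-TZVP//B3LYP-D3(BJ)/def2-SVP in the gas phase.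

One choice remains. The standard state of a free energy for dissolved species is the reference concentration at which every species is taken to stand.

With that change, we enter a barrier of 9.7 kcal/mol in free energy (harmonic, 1 M) above the reactant at its lowest located minimum at ωB97M-V/def2-TZVP//B3LYP-D3(BJ)/def2-SVP in the gas phase. Beside it goes a barrier of 9.8 kcal/mol in free energy (low modes after Grimme, 1 M) above the reactant at its lowest located minimum at ωB97M-V/def2-TZVP//B3LYP-D3(BJ)/def2-SVP in the gas phase.

That finishes the saddle point, and we turn to the other end of the path, where `CC1=NN=C[C@@H](C(F)(F)F)C1` and `N#N` stand on the board. The geometry calculation gives a reaction energy of -37.0 kcal/mol in electronic energy between the minima at the two ends of the path at B3LYP-D3(BJ)/def2-SVP in the gas phase. For the same step, our last entry is a reaction energy of -39.2 kcal/mol in electronic energy between the minima at the two ends of the path at ωB97M-V/def2-TZVP//B3LYP-D3(BJ)/def2-SVP in the gas phase.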